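Take `CCOC(=O)C(C)(C)[C:8]#[CH:3].C[S:2][OH:9]>>CCOC(=O)C(C)(C)[C:8](=[CH2:3])[S@:2](C)=[O:9]`: C3-H9 and C8-S2 have to form, and O9-H9 has to break. On the alkyne, C3 carries the terminal hydrogen, and C8 carries the carbon with two methyl groups and the ethyl ester. On the partner, S2 holds a methyl group and O9, and O9 holds H9. C3-C8 is drawn triple on the left and double on the right, and S2 and O9 end up joined by a double bond. The step drawn here, read from left to right, is a syn addition of a sulfenic acid to an alkyne over five centres, giving the vinyl sulfoxide.

As a chemist planning this reaction, I want one number for the climb to that saddle point. How high is it? Which kind of energy does the number use, and from what starting point is it counted?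

For the figures here, energies are given in electronic energy at ωB97M-V/def2-TZVP//B3LYP-D3(BJ)/def2-SVP in the gas phase and a barrier is counted from the separated molecules, unless something else is named. On that footing the calculation puts the climb at a barrier of 10.5 kcal/mol at ωB97M-V/def2-TZVP//B3LYP-D3(BJ)/def2-SVP in the gas phase, in electronic energy, above the separated molecules. Next in line stands a barrier of 9.2 kcal/mol at ωB97M-V/def2-TZVP//B3LYP-D3(BJ)/def2-SVP in the gas phase, in electronic energy with zero-point energy, above the separated molecules.

The enthalpy of activation is the heat that has to be put in at constant pressure to take the starting molecules up to the transition state. For this step that figure is a barrier of 8.5 kcal/mol at ωB97M-V/def2-TZVP//B3LYP-D3(BJ)/def2-SVP in the gas phase, in enthalpy, above the separated molecules. The free-energy count brings us to a barrier of 22.4 kcal/mol at ωB97M-V/def2-TZVP//B3LYP-D3(BJ)/def2-SVP in the gas phase, in free energy (harmonic, 1 atm), above the separated molecules. With the low modes handled after Grimme, the entry is a barrier of 22.8 kcal/mol at ωB97M-V/def2-TZVP//B3LYP-D3(BJ)/def2-SVP in the gas phase, in free energy (low modes after Grimme, 1 atm), above the separated molecules. Switching the standard state gives a barrier of 20.5 kcal/mol at ωB97M-V/def2-TZVP//B3LYP-D3(BJ)/def2-SVP in the gas phase, in free energy (harmonic, 1 M), above the separated molecules. The low-mode treatment on that standard state gives a barrier of 20.9 kcal/mol at ωB97M-V/def2-TZVP//B3LYP-D3(BJ)/def2-SVP in the gas phase, in free energy (low modes after Grimme, 1 M), above the separated molecules.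

So far the count has started from two molecules apart. The path itself starts at a minimum, the complex of the two partners. Measured from that complex, the saddle point stands at a barrier of 18.6 kcal/mol at ωB97M-V/def2-TZVP//B3LYP-D3(BJ)/def2-SVP in the gas phase, in electronic energy, above the complex of the two partners. The free-energy entry from that zero is a barrier of 17.6 kcal/mol at ωB97M-V/def2-TZVP//B3LYP-D3(BJ)/def2-SVP in the gas phase, in free energy (harmonic, 1 atm), above the complex of the two partners.

How far apart do the two zeros lie with the small basis used for the geometries? There, counted from the complex of the two partners the barrier in electronic energy at B3LYP-D3(BJ)/def2-SVP in the gas phase is 11.8 kcal/mol higher than counted from the separated molecules. One caution: in a basis of this size each partner borrows the other's basis functions once the two are close, which lowers the complex and the transition state by a few kcal/mol against the separated molecules (basis-set superposition).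

Where does the step lead? The path ends with a reaction energy of -23.1 kcal/mol at ωB97M-V/def2-TZVP//B3LYP-D3(BJ)/def2-SVP in the gas phase, in electronic energy, between the minima at the two ends of the path. The geometry level has a reaction energy of -15.9 kcal/mol at B3LYP-D3(BJ)/def2-SVP in the gas phase, in electronic energy, between the minima at the two ends of the path.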